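Seeing `CC(C)c1cc[n:9]cc1.C=C[CH2:8][Br:7]>>C=C[CH2:8][n+:9]1ccc(C(C)C)cc1.[Br-:7]`, the forecaster thought at once of N9 reaching for C8 and of bromide departing.

The step drawn here, read from left to right, is a Menshutkin-type alkylation of an azine at nitrogen by an alkyl halide.

Partner A is `CC(C)c1cc[n:9]cc1`, which bears N9, and partner B is `C=C[CH2:8][Br:7]`, which bears Br7 and C8. Read off the drawing, partner A is a six-membered ring with N9 in it and an isopropyl group on the ring carbon opposite N9. Partner B is a three-carbon chain: C8 carries Br7 at one end, and the chain ends in a carbon-carbon double bond. The drawn step has one bond that forms, N9-C8, and one that breaks, C8-Br7. On the right of the arrow the ring nitrogen carries a positive formal charge, and the bromide stands alone with a negative one.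

How high should the barrier be? The forecaster reasoned that a neutral pair would turn into a cation and an anion along the path. It reasoned that the surrounding medium should ease that separation of charge. The forecaster expected the vinyl group beside C8 to conjugate with the partial bonds. The forecaster judged bromide to be a good leaving group. The forecaster expected the isopropyl group to make N9 slightly more nucleophilic, with a small effect on the barrier. The forecaster inferred a definite barrier from these points, counted from the complex of the two partners.

What should the transition state look like? The forecaster pictured C8-Br7 stretched beyond its resting length and N9-C8 partly formed. It guessed a length for each of these two bonds. It concluded that the transition state would be central, neither clearly reactant-like nor product-like.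

What does the calculation find along the path? The path runs in one stage, and its saddle point has a single imaginary frequency of 327i cm-1. N9-C8 makes up 49% of the stretching of the two forming and breaking bonds in the imaginary mode, and C8-Br7 makes up 51% of the stretching of the two forming and breaking bonds in the imaginary mode.

How far has the bromine moved from C8? The path opens with C8-Br7 measuring 2.02 Å at the reactant end of the path, and the saddle point stands at C8-Br7 measuring 2.50 Å at the transition state. The forecast of 2.45 Å for C8-Br7 is 0.05 Å shorter than the calculated value and counts as a hit.

What distance separates N9 from C8? The path closes with N9-C8 measuring 1.49 Å at the product end of the path, and the saddle point has N9-C8 measuring 2.32 Å at the transition state. As for this new bond, the forecast of 2.15 Å for N9-C8 is 0.17 Å shorter than the calculated value. The three reacting atoms make an angle N9-C8-Br7 of 163° at the transition state.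

What does reaching this geometry cost each partner? Energies are given in electronic energy at ωB97M-V/def2-TZVP//B3LYP-D3(BJ)/ma-def2-SVP (with p functions on hydrogen) in a conductor-like polarizable continuum model of acetonitrile, unless something else is named, and a barrier is counted from the complex of the two partners; the geometries were optimised in that medium too. The electronic distortion energy of partner A at B3LYP-D3(BJ)/ma-def2-SVP (with p functions on hydrogen) in a conductor-like polarizable continuum model of acetonitrile, 0.3 kcal/mol, is smaller than that of partner B, 12.9 kcal/mol. The 0.3 kcal/mol of electronic energy to distort partner A, the 12.9 kcal/mol of electronic energy to distort partner B and the electronic interaction energy of -6.8 kcal/mol between them add up to the barrier of 6.4 kcal/mol in electronic energy above the separated molecules at B3LYP-D3(BJ)/ma-def2-SVP (with p functions on hydrogen) in a conductor-like polarizable continuum model of acetonitrile.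

How high is the barrier from the complex of the two partners? The step has a barrier in electronic energy above the complex of the two partners at ωB97M-V/def2-TZVP//B3LYP-D3(BJ)/ma-def2-SVP (with p functions on hydrogen) in a conductor-like polarizable continuum model of acetonitrile that comes to 15.1 kcal/mol. The blind forecast of 17.0 kcal/mol for the barrier in electronic energy above the complex of the two partners at ωB97M-V/def2-TZVP//B3LYP-D3(BJ)/ma-def2-SVP (with p functions on hydrogen) in a conductor-like polarizable continuum model of acetonitrile lies 1.9 kcal/mol over the calculated value and counts as a hit.

What lies beyond the barrier? The two ends of the path are joined by a -22.6 kcal/mol reaction energy in electronic energy between the minima at the two ends of the path at ωB97M-V/def2-TZVP//B3LYP-D3(BJ)/ma-def2-SVP (with p functions on hydrogen) in a conductor-like polarizable continuum model of acetonitrile.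

Which way does electron density pass between the partners? Charges are IAO charges and bond orders are Wiberg bond orders in the IAO basis, at B3LYP-D3(BJ)/ma-def2-SVP (with p functions on hydrogen). Among the frontier orbitals, the gap from the HOMO of partner A to the LUMO of partner B at B3LYP-D3(BJ)/ma-def2-SVP (with p functions on hydrogen), 6.0 eV, is smaller than the gap from the HOMO of partner B to the LUMO of partner A at B3LYP-D3(BJ)/ma-def2-SVP (with p functions on hydrogen), 6.5 eV. At the saddle point, partner A has given up 0.20 e of charge at the transition state, and partner B has taken up 0.20 e of charge at the transition state.

How far have the two bonds come? The saddle point has N9-C8 with a bond order of 0.23 at the transition state and C8-Br7 with a bond order of 0.46. In terms of progress, N9-C8 has made 23% of its change in bond order, and C8-Br7 has made 51% of its change in bond order. On average the two forming and breaking bonds stand at 37% of their change in bond order, and the calculation assigns a synchronicity of 0.62 at the transition state. The blind forecast that the transition state would be central does not hold: this is an early transition state.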